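`CC(C)[C:6]1=[C:5](C)[CH2:8][S@:7](=O)[O:9][CH2:1]1>>CC(C)[C:6]([C:5](C)=[CH2:8])=[CH2:1].O=[S:7]=[O:9]`

`COC(=O)[C:6]1=[C:5](C)[CH2:8][S@:7](=O)[O:9][CH2:1]1>>COC(=O)[C:6]([C:5](C)=[CH2:8])=[CH2:1].O=[S:7]=[O:9]`

Taken from left to right as drawn, each of the two reactions is a retro-hetero-Diels-Alder loss of sulfur dioxide from a sultine to a diene.

The one change between the two structures is the group on C6: an isopropyl group in the isopropyl member, a methoxycarbonyl group in the methoxycarbonyl member. On the left-hand side of each reaction stands one molecule, a ring of six atoms running C1, C6, C5, C8, S7, O9, with a double bond between C5 and C6 and a further oxygen on S7. On the right-hand side stand two molecules: an open-chain diene and sulfur dioxide. Two bonds break, C8-S7 and C1-O9, and the ring is gone. C8-C5 rises to a double bond, and C6-C1 does too. C5-C6 drops to a single bond. O9-S7 rises to a double bond, which gives the sulfur dioxide. In the left-hand molecule the changed group sits directly on C6, an atom of the ring double bond, and C6 is bonded to C1, the carbon that carries O9. In the diene the group sits on C6 as well, an inner carbon of the chain, the atom that holds the new double bond to C1 and the single bond to C5.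

Lower means more negative or less positive, and a lower member is named only where the two differ by more than 1.0 kcal/mol; the structures of reactants and products were optimised once, at B3LYP-D3(BJ)/def2-SVP, and their harmonic frequencies come from that level too; what is compared throughout is the reaction energy at B3LYP-D3(BJ)/def2-SVP in the gas phase; both reaction energies are defined alike: the difference between the separate, relaxed molecules of the two sides, with the left-hand side subtracted; the conditions behind a free energy are an ideal gas at 1 atm for each molecule, and 298.15 K; where one molecule becomes two, vibration is traded for the free motion of a further molecule, and the entropy so gained puts the reaction energy in free energy below the electronic one.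

In electronic energy, 18.8 kcal/mol is computed as the reaction energy of the isopropyl member, 16.9 kcal/mol as that of the methoxycarbonyl member: a difference of 1.9 kcal/mol, and the methoxycarbonyl member lies lower.

The isopropyl member's reaction energy in free energy amounts to 2.5 kcal/mol, the methoxycarbonyl member's to 1.3 kcal/mol: the methoxycarbonyl member is lower in reaction energy by 1.2 kcal/mol.

On paper, the methoxycarbonyl member's reaction forwards and the isopropyl member's backwards add up to an exchange, whose energy is the methoxycarbonyl member's reaction energy less the isopropyl member's.

From electronic energy to free energy, -16.3 kcal/mol is the shift of the isopropyl member's reaction energy and -15.6 kcal/mol that of the methoxycarbonyl member's; that takes the difference from -1.9 kcal/mol to -1.2 kcal/mol: a change of 0.7 kcal/mol.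

For 306 counted pairs from 266 reactions of the class, this change of the kind of energy shifts a reaction energy by 16.2 kcal/mol and the difference within a pair by 0.4 kcal/mol, median sizes; in eight pairs out of ten the difference changes by at most 0.7 kcal/mol; a lower member can be named in electronic energy in 159 pairs: in free energy the same member is lower in 138, the other in none, and the call is too close in 21; this pair is one of the pairs counted for the class.

If a pair is a new one of this class, take the difference in free energy to be its value in electronic energy: within 0.7 kcal/mol of that value eight times out of ten; the lower member stays the lower in 138 of 159 pairs that can be ranked; for a single reaction energy the median shift is 16.2 kcal/mol: at least twice a difference's 0.4 kcal/mol; the counts compare one setting with the other and give no verdict on the harmonic treatment.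

For this pair the rule is off by 0.7 kcal/mol, a miss within the 0.7 kcal/mol that covers eight pairs in ten; in electronic energy as in free energy, the lower reaction energy belongs to the methoxycarbonyl member.

How often such an estimate holds was counted on some computed cases of the class; for further cases it may hold less often.

A basis as small as def2-SVP describes oxidised sulfur poorly. The electronic reaction energies are better taken from ωB97M-V/def2-TZVP, which on the same geometries gives +11.9 kcal/mol for the isopropyl member and +10.6 kcal/mol for the methoxycarbonyl member. In free energy that makes -4.4 kcal/mol for the isopropyl member and -5.0 kcal/mol for the methoxycarbonyl member, which is downhill, not uphill.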